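`[H]/N=C(\N[NH:3][CH3:9])[N:2](C)N`

Two bonds change in this step: C9-N2 forms and C9-N3 breaks. The whole event is the passage of one methyl group from one nitrogen to another inside a single molecule, `[H]/N=C(\N[NH:3][CH3:9])[N:2](C)N>>[H]/N=C(\N[NH-:3])[N+:2](C)(N)[CH3:9]`. In the reactant `[H]/N=C(\N[NH:3][CH3:9])[N:2](C)N` the methyl carbon C9 is attached to N3, the outer nitrogen of a hydrazine arm that hangs on the central amidine carbon. N2 is bonded to the same central carbon and already carries a methyl group and an amino group. In the product `[H]/N=C(\N[NH-:3])[N+:2](C)(N)[CH3:9]` C9 has left N3 and is attached to N2. N2 then has four substituents and a formal positive charge, while N3 keeps a single hydrogen and takes a formal negative charge. A neutral molecule with no formal charges is thus turned into an isomer with two opposite formal charges, drawn three bonds apart.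

At the saddle point the reacting atoms form a ring of five atoms, through which C9 passes from N3 to N2. The saddle point and the minima on both sides of it were optimised at one level, and every other level enters as a single point on those geometries. This leaves several questions open. How high is the barrier for this methyl shift? How does the number change when the same stationary points are evaluated at other levels? What does the reaction energy come to at each of them?

A convention comes before any energy: the level is B3LYP-D3(BJ)/def2-SVP in the gas phase and the energies are given in electronic energy, unless something else is named; a barrier is counted from the minimum at the reactant end of the path. For the methyl shift the calculation finds that on the geometries optimised at B3LYP-D3(BJ)/def2-SVP, the saddle point's and those of the minima on both sides, the barrier in electronic energy above the minimum at the reactant end of the path in the gas phase comes to 88.5 kcal/mol at B3LYP/def2-SVP, 89.9 kcal/mol at M06-2X/def2-TZVP, 89.0 kcal/mol at ωB97M-V/def2-TZVP and 86.6 kcal/mol at B3LYP-D3(BJ)/def2-SVP.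

The reaction energies are taken in the same order. The calculation gives a reaction energy of 58.2 kcal/mol in electronic energy between the minima at the two ends of the path at B3LYP/def2-SVP//B3LYP-D3(BJ)/def2-SVP in the gas phase. Next it gives a reaction energy of 55.5 kcal/mol in electronic energy between the minima at the two ends of the path at M06-2X/def2-TZVP//B3LYP-D3(BJ)/def2-SVP in the gas phase. Then comes a reaction energy of 56.0 kcal/mol in electronic energy between the minima at the two ends of the path at ωB97M-V/def2-TZVP//B3LYP-D3(BJ)/def2-SVP in the gas phase. The calculation also gives a reaction energy of 56.1 kcal/mol in electronic energy between the minima at the two ends of the path at B3LYP-D3(BJ)/def2-SVP in the gas phase.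

What remains is how the barrier of the methyl shift moves from one description to another. As for the dispersion term, at B3LYP-D3(BJ)/def2-SVP, in electronic energy, the D3(BJ) dispersion term lowers the barrier, counted from the minimum at the reactant end of the path, by 2.0 kcal/mol. As for the change of functional and basis set, going from B3LYP-D3(BJ)/def2-SVP to M06-2X/def2-TZVP//B3LYP-D3(BJ)/def2-SVP, in electronic energy in the gas phase, raises the barrier, counted from the minimum at the reactant end of the path, by 3.3 kcal/mol. Likewise, going from B3LYP-D3(BJ)/def2-SVP to ωB97M-V/def2-TZVP//B3LYP-D3(BJ)/def2-SVP, in electronic energy in the gas phase, raises the barrier, counted from the minimum at the reactant end of the path, by 2.5 kcal/mol.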